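`C[C@]1(S(C)(=O)=O)C[C@H:2]2[CH:9]=[N:5][C@:3]1(C)[N:7]=[N:6]2>>C[C@]1(S(C)(=O)=O)C[CH:2]=[CH:9][N:5]=[C:3]1C.[N:6]#[N:7]`

`CC1(C)C[C@H:2]2[CH:9]=[N:5][C@:3]1(C)[N:7]=[N:6]2>>CC1(C)C[CH:2]=[CH:9][N:5]=[C:3]1C.[N:6]#[N:7]`

Each of the two reactions drawn here, read from left to right, is a retro-Diels-Alder loss of dinitrogen from the bridged adduct of an azine and an alkene or allene.

The single change between the two structures sits on one carbon: the methylsulfonyl member carries a methylsulfonyl group there, attached through sulfur, and the methyl member carries a methyl group. That carbon is quaternary and also bears a methyl group that both members share. It is bonded directly to C3, which makes the changed group a neighbour of a reacting atom and places it on no reacting atom itself. In each member the reactant is a bicycle with bridgeheads C2 and C3. C2 carries a hydrogen, C3 a methyl group. Three two-atom bridges link them: N6 and N7, doubly bonded, with N6 on C2 and N7 on C3; C9 and N5, doubly bonded, with C9 on C2 and N5 on C3; and a methylene group on C2 joined to the quaternary carbon on C3. The bond changes are the same in both members. C3-N7 breaks and N6-C2 breaks, and no bond forms between atoms that were apart. N7-N6 leaves as the triple bond of dinitrogen. C3-N5 rises to a double bond, C2-C9 rises to a double bond, and C9-N5 drops to a single bond. The products are dinitrogen and a six-membered ring with one nitrogen atom, which still holds the changed group on its quaternary carbon.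

Each structure is the one optimised in the gas phase, with the solvent model added by a single-point calculation; a barrier means, for both members, the height above the reactant at its lowest located minimum; every barrier below is an electronic energy at B3LYP-D3(BJ)/def2-SVP; gaps of 1.0 kcal/mol or less are left uncalled.

In the gas phase one finds a barrier of 5.1 kcal/mol for the methylsulfonyl member and of 6.8 kcal/mol for the methyl member, a gap of 1.7 kcal/mol with the methylsulfonyl member as the lower.

The methylsulfonyl member's barrier stands at 6.9 kcal/mol and the methyl member's at 8.6 kcal/mol in a conductor-like polarizable continuum model of acetonitrile; between the two lies a gap of 1.7 kcal/mol, the methylsulfonyl member being the lower.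

From the gas phase to the conductor-like model of acetonitrile the methylsulfonyl member's barrier moves by +1.8 kcal/mol and the methyl member's by +1.8 kcal/mol; the gap, the methyl member's barrier less the methylsulfonyl member's, stays at +1.7 kcal/mol: unchanged to the tenth.

For the 416 pairs counted in this class, which 385 reactions make up, barriers move by 1.7 kcal/mol in the median, gaps by 0.1 kcal/mol, each taken without its sign; in eight of ten pairs the gap moves by 0.3 kcal/mol at most; taken over the 71 pairs whose gap is called in the gas phase: the same order in the conductor-like model of acetonitrile in 44, the other order in none, too close to call in 27; this pair is one of those counted.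

With a further pair of the class in view, the gap in the conductor-like model of acetonitrile is usually found within 0.3 kcal/mol of the gap in the gas phase; the barriers themselves move at least twice as far: 1.7 kcal/mol in the median against 0.1 kcal/mol; what is counted is what the change of medium does to a pair's gap, not the error of the continuum model.

Here the gap moves by 0.0 kcal/mol, which is within the allowance of 0.3 kcal/mol; the methylsulfonyl member has the lower barrier in the gas phase and in the conductor-like model of acetonitrile alike: the order holds.

How often such an estimate holds was counted on some computed cases of the class; for further cases it may hold less often.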